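Student: How far does the barrier of this step move between two kinds of calculation, and what should I allow for on a next step of its class?

Tutor: Begin with the groups at the reacting atoms in the drawing, `C[S@:9]([CH2:5][C:3](Cl)=[CH2:7])=[N:6]C(=O)c1ccc(Cl)cc1>>C[S:9][N:6](C(=O)c1ccc(Cl)cc1)[CH2:7][C:3](Cl)=[CH2:5]`. As drawn, from left to right, this step is a [2,3] rearrangement of an allyl sulfilimine to an N-allyl sulfenamide. In the reactant, the sulfur S9 carries a methyl group, the methylene carbon C5 and a double bond to N6. N6 bears an acyl group: its carbonyl carbon stands directly on N6, and that carbonyl is joined to a benzene ring with a chlorine para to it. C5 is joined to C3, the central carbon of the allyl unit. C3 bears a chlorine atom and a double bond to the terminal methylene carbon C7. C5 and C7 each carry two hydrogens and no other substituent. S9 is a stereocentre, drawn with a defined configuration. Read along the reacting atoms, the chain runs C7, C3, C5, S9, N6: five atoms, with C7 and N6 at its two ends.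

C5-S9 breaks, and C7-N6 forms between the ends of that chain. Within the allyl unit, C3-C5 rises to a double bond, and C7-C3 drops to a single bond. In the product, `[CH2:5]=[C:3](Cl)[CH2:7][N:6]([S:9]C)C(=O)c1ccc(Cl)cc1`, N6 now bears C7, S9 and the acyl group, while C5 is the terminal methylene carbon. The sulfur-nitrogen bond is drawn single there, and S9 bears the methyl group and N6.

Barriers from the reactant at its lowest located minimum, in electronic energy, in the gas phase, on geometries optimised at B3LYP-D3(BJ)/def2-SVP. Between B3LYP-D3(BJ)/def2-SVP and ωB97M-V/def2-TZVP this step's barrier moves by +11.2 kcal/mol: from 13.7 kcal/mol to 24.9 kcal/mol. The moves of 70 steps computed alike in its class have the median +10.6 kcal/mol; eight of ten of those steps lie between +9.0 kcal/mol and +12.0 kcal/mol: this step lies inside that span. The barrier at ωB97M-V/def2-TZVP of a next step computed alike is estimated by its barrier at B3LYP-D3(BJ)/def2-SVP with the class's median added, give or take 1.6 kcal/mol: eight of ten or more of the steps counted came within the allowance. With no median added, this step's two barriers, 13.7 kcal/mol and 24.9 kcal/mol, are 11.2 kcal/mol apart; the sum comes to 24.3 kcal/mol with the median, 0.6 kcal/mol away: within the allowance. This step does not belong to the 70 steps counted.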